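What has to happen to the bonds in `COC(=O)[C@H]1[C@H](C(C)=O)[C@@H:1]2[CH:3]=[N:5][C@@:4]1(C)[N:9]=[N:7]2>>COC(=O)[C@H]1[C@H](C(C)=O)[CH:1]=[CH:3][N:5]=[C:4]1C.[N:7]#[N:9]`, and how high is the barrier for it?

Start with the bonds. C4-N9 breaks and N7-C1 breaks, and no pair of atoms that is unbonded on the left becomes bonded on the right. The other four changes are changes of order. N9-N7 is a double bond on the left and the triple bond of the nitrogen molecule on the right. C1-C3 rises to a double bond. C3-N5 drops to a single bond. C4-N5 rises to a double bond.

Now look at where these bonds stand. The reactant is a bicycle with two bridgeheads, C1 and C4. Three bridges join them: N7 and N9 with their double bond, C3 and N5 with theirs, and two ring carbons, one bearing the acetyl group and one bearing the ester group. The acetyl-bearing carbon is bonded to C1, the ester-bearing carbon to C4. C1 carries a hydrogen and C4 a methyl group.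

Walk round the six-membered ring made of C1, C3, N5, C4, N9 and N7. Each of its six bonds is on our list, so nothing in that ring stays as it was. The nitrogen bridge leaves as `N#N`. What remains is `COC(=O)[C@@H]1[C:4](C)=[N:5][CH:3]=[CH:1][C@H]1C(C)=O`, a six-membered ring of C1, C3, N5, C4 and the two substituted carbons. C1 and C4 each have four neighbours in the reactant and three in the product. The new ring has its double bonds at C1-C3 and C4-N5, linked through the single bond C3-N5. The ester, acetyl and methyl groups keep their places, and the two carbons bearing the ester and the acetyl group stay stereocentres as drawn.

All six changes belong to the same step, and its saddle point is the structure that the barrier asks about.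

No structure was relaxed in a solvent: each number there rests on single points at the gas-phase geometries and is set against the gas phase; energies are electronic, at B3LYP-D3(BJ)/def2-SVP, the barrier counted from the minimum at the reactant end of the path; 0.5 kcal/mol or less counts as about the same.

For this step the calculation finds a barrier of 6.1 kcal/mol in the gas phase.

In the conductor-like model acetonitrile raises the barrier by 2.0 kcal/mol and toluene raises it by 1.1 kcal/mol.

In SMD acetonitrile raises the barrier by 2.4 kcal/mol and toluene raises it by 1.0 kcal/mol.

The conductor-like model and SMD lie within 0.5 kcal/mol of each other in the barrier, for each solvent.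

Charges are IAO charges.

The labelled atoms are the bridgeheads C1 and C4 and the bridge atoms C3, N5, N7 and N9, where C4-N9 and N7-C1 break and C4-N5, N9-N7, C1-C3 and C3-N5 change their bond order.

Signs aside, the labelled atoms bear about as much charge at the transition state as at the reactant end of the path.

Take 100 steps computed alike whose labelled atoms bear about as much charge, signs aside, at the transition state: acetonitrile in the conductor-like model lowers the barrier in 47 of them, leaves it about the same in 35 and raises it in 18; this step is among the 18 with the higher barrier; in SMD acetonitrile raises this step's barrier.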